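`C/[N+:1]([CH2-:4])=[CH:8]/C.N#CC[CH:9]=[CH2:6]`

On the alkene, C9 carries the group that varies and C6 is a bare methylene end; on the dipole, N1 bears a methyl group, C4 is a methylene end and C8 carries a methyl group. The dipole in both cases is `[CH2-]/[N+](C)=C\C`. The two alkenes are `[CH2:6]=[CH:9]CC#N`, with a cyanomethyl group on C9, and `C=CC`, with a methyl group there. The cyanomethyl case is drawn as `C/[N+:1]([CH2-:4])=[CH:8]/C.N#CC[CH:9]=[CH2:6]>>C[N:1]1[CH2:4][C@@H:9](CC#N)[CH2:6][C@@H:8]1C`. Two bonds form, C8-C6 and C4-C9, and a five-membered ring closes through N1. C6-C9 drops to a single bond, as does C8-N1. The product of that member is `C[C@H:8]1[CH2:6][C@H:9](CC#N)[CH2:4][N:1]1C`. The change therefore sits on an atom that gains a bond, and the cyano group is separated from C9 by one methylene.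

The forecaster reasoned that the dipole would be electron-rich at its two carbon ends and that the reaction would depend mainly on how well the alkene accepts electron density. The forecaster expected the cyano group to act only inductively through the methylene linker and to pull electron density away from C9 and C6. It thought the methyl group would push the alkene the wrong way. A weak polar contact between the cyano group and the positive part of the dipole was also expected. The forecaster concluded that the cyanomethyl member would have the lower barrier, and it guessed a figure for the gap.

Unless something else is named, barriers are counted from the separated molecules and given in electronic energy, in the gas phase, at ωB97M-V/def2-TZVP//B3LYP-D3(BJ)/def2-SVP. On the ordering of the two members, the blind forecast that the cyanomethyl member would have the lower barrier holds: the barrier in electronic energy above the separated molecules at ωB97M-V/def2-TZVP//B3LYP-D3(BJ)/def2-SVP in the gas phase for the cyanomethyl member, -0.3 kcal/mol, is lower than that for the methyl member, 3.4 kcal/mol. The blind forecast of 2.0 kcal/mol for the gap by which the cyanomethyl member would lie below the other, both barriers taken in electronic energy above the separated molecules at ωB97M-V/def2-TZVP//B3LYP-D3(BJ)/def2-SVP in the gas phase, came out 1.7 kcal/mol too small, which counts as a hit. In the calculation, the barrier in electronic energy above the separated molecules at ωB97M-V/def2-TZVP//B3LYP-D3(BJ)/def2-SVP in the gas phase of the cyanomethyl member lies 3.7 kcal/mol below that of the methyl member.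

The transition states come next. Charges are IAO charges and bond orders are Wiberg bond orders in the IAO basis, at B3LYP-D3(BJ)/def2-SVP. The transition state is early in both members. The varied group stands on C9. The bonds to ask about are C4-C9, at that carbon, and then C8-C6, at the other alkene carbon. At the transition state of the methyl member, C4-C9 and C8-C6 are about equally far along, and C8-C6 and C4-C9 are about equally far along at the transition state of the cyanomethyl member. At the atom that bears the group, the charge on C9 at the transition state of the methyl member, -0.15 e, is more positive than that at the transition state of the cyanomethyl member, -0.18 e. Across the remaining measures, the two members are about the same in the mean share of their change in bond order that the two forming bonds have made, the charge on C8, the charge on C4, the charge on C6 and the synchronicity, all at the transition state.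

Where the step ends, the reaction energy in electronic energy between the separate, relaxed molecules of the two sides at ωB97M-V/def2-TZVP//B3LYP-D3(BJ)/def2-SVP in the gas phase for the methyl member, -71.1 kcal/mol, is higher than that for the cyanomethyl member, -73.2 kcal/mol. One further pair of barriers closes the account: the barrier in electronic energy above the separated molecules at B3LYP-D3(BJ)/def2-SVP in the gas phase for the cyanomethyl member, -3.8 kcal/mol, is lower than that for the methyl member, 0.2 kcal/mol.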